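Take the two reactants in `CC(OC(=O)N(CCn1[n:9][n:2]c2n(cnc2C(=O)N)c1=O)c1ccc(Cl)cc1)(C)C.C[CH2:3][Br:1]>>C[CH2:3][n+:2]1[n:9]n(c(n2cnc(C(=O)N)c12)=O)CCN(c1ccc(cc1)Cl)C(OC(C)(C)C)=O.[Br-:1]`. In the substrate, N2 is a ring nitrogen with N9 on one side and a ring-fusion carbon on the other. That carbon is bonded to the ring carbon bearing the amide group, and N9 is bonded to the ring nitrogen that bears the side chain. In the bromoethane, C3 is a methylene carbon carrying Br1 and a methyl group.

In kind, the step is an SN2 attack on an alkyl halide by the ring nitrogen of a pyridine-type ring.

What differs between the two sides? N2-C3 is the new bond and C3-Br1 breaks. In the product N2 carries the ethyl group and a formal positive charge, and bromide is the second product.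

How high is the saddle point between these two sides? And what does a single number for "the barrier" mean, when one saddle point can be quoted in several ways?

For a first answer, gas-phase electronic energy is meant, counted from the separate molecules, unless noted. A neural network potential named OrbMol v2 provided both energies and geometries. On that footing the saddle point has a barrier of 35.2 kcal/mol in electronic energy above the isolated molecules. A single starting conformer lies behind the barrier.

What happens to this number when the kind of energy changes? Free energy is the next kind on hand, with low modes treated after Grimme. In that treatment each vibration has an entropy between that of a harmonic oscillator and that of a free rotor, the softer the vibration the closer to the rotor, while zero-point energy and enthalpy stay harmonic. The barrier from the isolated molecules climbs by 14.2 kcal/mol once free energy (low modes treated after Grimme, at 298 K and 1 atm) replaces electronic energy. The saddle point then has a barrier of 49.4 kcal/mol in free energy above the separate molecules.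

From where is the barrier counted? Two partners offer two zeros: the molecules apart, or the pair that they form. The saddle point also carries a barrier of 44.4 kcal/mol in electronic energy above the two partners' complex. The electronic barrier is 9.2 kcal/mol higher from the complex of both partners than from the isolated molecules. The same saddle point also has a barrier of 44.8 kcal/mol in free energy above the partners' complex. The potential was trained to match ωB97M-V/def2-TZVPD.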